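`C/[N:2]=[CH:4]/[CH:9]=[CH:7]\[O:8][C:3](=O)c1cccc(F)c1>>C[N:2](/[CH:4]=[CH:9]\[CH:7]=[O:8])[C:3](=O)c1cccc(F)c1`

`C[Si](C)(C)C[C:3](=O)[O:8]/[CH:7]=[CH:9]\[CH:4]=[N:2]\C>>C[Si](C)(C)C[C:3](=O)[N:2](C)/[CH:4]=[CH:9]\[CH:7]=[O:8]`

Taken from left to right as drawn, each of the two reactions is a 1,5-shift of an acyl group from oxygen to nitrogen.

Both reactions carry the same chain of atoms, N2, C4, C9, C7 and O8, with a methyl group on N2 and an acyl carbon, C3, that bears a carbonyl oxygen. On the left-hand side of each reaction, N2 is double-bonded to C4, C9 is double-bonded to C7, and C3 is bonded to O8: the molecule is an enol ester with an imine nitrogen at the other end of the chain. On the right-hand side of each, N2 is an amide nitrogen bonded to the methyl group, C3 and C4, and O8 is the oxygen of an aldehyde at C7. The bond N2-C3 forms and the bond O8-C3 breaks. N2-C4 drops to a single bond, and C9-C7 drops to a single bond. C4-C9 rises to a double bond, and C7-O8 rises to a double bond. The one group changed from one member to the other stands on C3, an atom whose bonds change, on both sides of each reaction. In the 3-fluorophenyl member, a ring carbon is bonded to C3, and the fluorine stands on the ring at the meta position to that carbon. In the (trimethylsilyl)methyl member, a methylene carbon is bonded to C3, and a silicon atom bearing three methyl groups is bonded to that methylene carbon.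

What is compared throughout is the electronic reaction energy at B3LYP-D3(BJ)/def2-SVP; right-hand side less left-hand side, taken between the reactant and the product, each at its lowest located minimum: that is either member's reaction energy; the four numbers rest on the structures optimised in the gas phase; lower means further towards the negative; at 1.0 kcal/mol or less apart, two reaction energies are too close to call.

The 3-fluorophenyl member has a reaction energy of -6.1 kcal/mol in the gas phase, the (trimethylsilyl)methyl member one of -6.1 kcal/mol, one and the same value to the tenth: no lower member is named.

For the reaction energy in a conductor-like polarizable continuum model of acetonitrile the calculation returns -7.6 kcal/mol for the 3-fluorophenyl member and -9.7 kcal/mol for the (trimethylsilyl)methyl member: a difference of 2.1 kcal/mol, and the (trimethylsilyl)methyl member lies lower.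

The difference, the (trimethylsilyl)methyl member's reaction energy less the 3-fluorophenyl member's, is itself a reaction energy: that of a formal exchange, the (trimethylsilyl)methyl member's reaction run forwards and the 3-fluorophenyl member's run backwards.

The 3-fluorophenyl member's reaction energy shifts by -1.5 kcal/mol between the gas phase and the conductor-like model of acetonitrile; the (trimethylsilyl)methyl member's shifts by -3.6 kcal/mol; the difference between the two changes by 2.1 kcal/mol, from 0.0 kcal/mol to -2.1 kcal/mol.

For this class the count runs over 168 pairs, which draw on 147 reactions: by size, reaction energies shift by 2.0 kcal/mol in the median and differences change by 1.1 kcal/mol; eight in ten differences change by no more than 2.2 kcal/mol; a lower member can be named in the gas phase in 107 pairs: in the conductor-like model of acetonitrile the same member is lower in 82, the other in 2, and the call is too close in 23; the pairs counted for the class include this pair.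

If a pair is a new one of this class, no correction is applied: the difference in the gas phase is taken over in the conductor-like model of acetonitrile, and eight times out of ten that misses by 2.2 kcal/mol or less; of the 107 ranked pairs the ranking survives in 82; one reaction energy alone shifts by 2.0 kcal/mol in the median, more than the 1.1 kcal/mol of a difference but short of double; the accuracy of the continuum model is not what these counts test.

In this pair the difference changes by 2.1 kcal/mol, within the rule's 2.2 kcal/mol; the call is too close in the gas phase; in the conductor-like model of acetonitrile the lower reaction energy belongs to the (trimethylsilyl)methyl member.

How often such an estimate holds was counted on some computed cases of the class; for further cases it may hold less often.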